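What barrier does `O=[S:1]1(=O)[CH2:5][CH:3]=[CH:6][C@H:2]1Cl` face on its way to sulfur dioxide and the chlorinated diene `C=C/C=C/Cl`, and what does its transition state look like?

The forecaster saw the structures, the bonds that change and this question, and it saw no number from the calculation. The structures alone show a good deal. The reactant is a five-membered ring of one sulfur and four carbons. S1 carries two oxygens and is bonded to two ring carbons: C5, a methylene end, and C2, which bears the chlorine. C3 and C6 share the ring's double bond. In the reaction C5-S1 and C2-S1 both break, and S1 leaves with its two oxygens. C5-C3 and C6-C2 rise to double bonds, and C3-C6 drops to a single bond, so the four carbons end as an open chain with the chlorine on one terminus.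

The forecaster reasoned that both carbon-sulfur bonds would break in one concerted motion. It expected the two to stretch together but unequally. It reasoned that a carbon bearing a halogen could better accommodate the partial radical or cationic character that develops as its bond to sulfur loosens. The forecaster expected C2-S1 to run ahead of C5-S1 for that reason. The forecaster thought that the chlorine would also weaken the bond to sulfur on C2 through electron withdrawal. It expected this to trim the barrier a little from what the unsubstituted ring would show. The forecaster judged the height from reactions of this kind and then took off that trim. The forecaster pictured the diene still short of planar at the transition state and the sulfur dioxide still held close. It concluded that the transition state should be central.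

What follows is free energy (harmonic, 1 M) at ωB97M-V/def2-TZVP on geometries from B3LYP-D3(BJ)/def2-SVP in the gas phase wherever nothing else is named, with each barrier counted from the reactant at its lowest located minimum. How high is the climb? The calculation gives a 27.8 kcal/mol barrier in free energy (harmonic, 1 M) above the reactant at its lowest located minimum at ωB97M-V/def2-TZVP//B3LYP-D3(BJ)/def2-SVP in the gas phase. The blind forecast of 32.0 kcal/mol for the barrier in free energy (harmonic, 1 M) above the reactant at its lowest located minimum at ωB97M-V/def2-TZVP//B3LYP-D3(BJ)/def2-SVP in the gas phase came out 4.2 kcal/mol too high. For the step as a whole, the computed balance is a reaction energy in free energy (harmonic, 1 M) between the separate, relaxed molecules of the two sides at ωB97M-V/def2-TZVP//B3LYP-D3(BJ)/def2-SVP in the gas phase that comes to -2.8 kcal/mol.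

How far do the two bonds to sulfur stretch on the way up? The path opens with C5-S1 at 1.84 Å at the reactant end of the path and comes to C5-S1 at 2.16 Å at the transition state. The forecast of 2.30 Å for C5-S1 came out 0.14 Å too long, which counts as a hit. For the bond at the chlorine-bearing carbon, the path has C2-S1 at 1.87 Å at the reactant end of the path and then C2-S1 at 2.42 Å at the transition state. The forecast of 2.50 Å for C2-S1 came out 0.08 Å too long, which counts as a hit. C5-S1 at the transition state, 2.16 Å, is shorter than C2-S1, 2.42 Å.

By bond order is meant the Wiberg bond order in the IAO basis, by charge the IAO charge, at B3LYP-D3(BJ)/def2-SVP. The saddle point has C5-S1 with a bond order of 0.44 at the transition state and C2-S1 with a bond order of 0.29. In the four-carbon chain the same structure shows C5-C3 with a bond order of 1.31, C6-C2 with a bond order of 1.35 and C3-C6 with a bond order of 1.52. The leaving sulfur goes from S1 with a charge of 1.90 e at the reactant end of the path to S1 with a charge of 1.54 e at the transition state. The methylene end goes from C5 with a charge of -0.44 e at the reactant end of the path to C5 with a charge of -0.36 e at the transition state. The step as a whole has a synchronicity of 0.84 at the transition state. Along the path the bonds change in one stage.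

How far have the bonds to sulfur come at the saddle point? C5-S1 stands at 43% of its change in bond order at the transition state, and C2-S1 stands at 59% of its change in bond order. The two breaking bonds have made 51% of their change in bond order on average. As for the look of the transition state, the blind forecast that the transition state would be central holds: the saddle point is central.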